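What did the forecaster have in front of it? It had the structures and the list of bonds that change. It had no energy, no length and no charge from the calculation. I start where it started, with the drawing: `N#CC[C:7]1=[CH:1][CH2:6][O:3][S@:4](=O)[CH2:5]1>>N#CC[C:7]([CH:1]=[CH2:6])=[CH2:5].O=[S:4]=[O:3]`

The step drawn here, read from left to right, is a retro-hetero-Diels-Alder loss of sulfur dioxide from a sultine to a diene.

I read the ring atom by atom. C7, C1, C6, O3, S4 and C5 close a ring of six atoms. C7 and C1 share the ring double bond. A cyanomethyl group hangs on C7. S4 is bonded to O3 and to C5, and it carries a second oxygen outside the ring.

Now I commit to the changes. C5-S4 breaks. C6-O3 breaks. Those are the two bonds lost. C7-C1 drops to a single bond. C5-C7 rises to a double bond. C1-C6 rises to a double bond. That gives the diene. O3-S4 rises to a double bond, and the sulfur leaves with both its oxygens. The bookkeeping is done, and I move on.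

How high is the climb? The forecaster reasoned that a very stable small molecule and a conjugated diene would be gained. It also expected the fragmentation to release entropy. The forecaster concluded that those gains should keep the barrier in free energy down.

What about the two breaking bonds? The forecaster thought C5-S4 would be long and weak to begin with. The forecaster expected the carbon-oxygen bond to be shorter and stiffer. The forecaster expected the carbon-sulfur distance at the transition state to be the longer of the two.

And where on the path would the saddle point sit? The forecaster pictured both bonds already extended at that point, with the diene partly formed. It concluded that the transition state should sit roughly midway, central.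

Now the calculation, one item at a time. What follows is free energy (harmonic, 1 M) at ωB97M-V/def2-TZVP on geometries from B3LYP-D3(BJ)/def2-SVP in the gas phase wherever nothing else is named, with each barrier counted from the minimum at the reactant end of the path. I begin with the two ends of the path, where the calculation has a reaction energy of 2.0 kcal/mol in free energy (harmonic, 1 M) between the minima at the two ends of the path at ωB97M-V/def2-TZVP//B3LYP-D3(BJ)/def2-SVP in the gas phase.

Now the climb itself. With the saddle point and the minima on both sides kept as optimised at B3LYP-D3(BJ)/def2-SVP, the barrier in free energy (harmonic, 1 M) above the minimum at the reactant end of the path in the gas phase comes to 20.2 kcal/mol at B3LYP-D3(BJ)/def2-SVP, 19.2 kcal/mol at B3LYP-D3(BJ)/6-31G(d), 28.5 kcal/mol at M06-2X/6-311+G(d,p), 26.4 kcal/mol at PBE0-D3(BJ)/def2-SVP and 25.7 kcal/mol at ωB97M-V/def2-TZVP. The blind forecast of 24.0 kcal/mol for the barrier in free energy (harmonic, 1 M) above the minimum at the reactant end of the path at ωB97M-V/def2-TZVP//B3LYP-D3(BJ)/def2-SVP in the gas phase lies 1.7 kcal/mol under the calculated value and counts as a hit.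

Does the medium move the climb? Going from the gas phase to the SMD (solvation model based on density) continuum model of toluene at B3LYP-D3(BJ)/def2-SVP, in electronic energy, moves the barrier, counted from the reactant at its lowest located minimum, by 0.3 kcal/mol, which counts as about the same. Going from the gas phase to the SMD (solvation model based on density) continuum model of acetonitrile at B3LYP-D3(BJ)/def2-SVP, in electronic energy, moves the barrier, counted from the reactant at its lowest located minimum, by 0.1 kcal/mol, which counts as about the same.

The saddle point comes next. In the calculation it is exo, and the reacting atoms form a ring of six atoms. Along the path the bonds change in one stage.

I take the sulfur side of the ring. The optimised structures have C5-S4 measuring 1.85 Å at the reactant end of the path and C5-S4 measuring 2.33 Å at the transition state. The forecast of 2.45 Å for C5-S4 is 0.12 Å longer than the calculated value and counts as a hit.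

Then I take the oxygen side. Here the structures have C6-O3 measuring 1.43 Å at the reactant end of the path and C6-O3 measuring 1.97 Å at the transition state. The forecast of 2.05 Å for C6-O3 is 0.08 Å longer than the calculated value and counts as a hit.

How far have the bonds come? The charges are IAO charges and the bond orders are of Wiberg's kind, in the IAO basis, at B3LYP-D3(BJ)/def2-SVP. The bond order of C5-S4 at the transition state, 0.39, and that of C6-O3, 0.40, are about the same. For the carbon framework of the diene I read a bond order of 1.41 for C5-C7 at the transition state, a bond order of 1.41 for C1-C6 and a bond order of 1.40 for C7-C1. The departing unit shows a bond order of 1.13 for O3-S4.

Charges come in pairs, so I take each atom at both points. For the ring oxygen I set O3 with a charge of -0.56 e at the reactant end of the path beside O3 with a charge of -0.66 e at the transition state. For the sulfur I set S4 with a charge of 1.25 e at the reactant end of the path beside S4 with a charge of 1.27 e at the transition state. The two carbons that part from them come next. One pair is C5 with a charge of -0.41 e at the reactant end of the path and C5 with a charge of -0.36 e at the transition state. The other is C6 with a charge of -0.06 e at the reactant end of the path and C6 with a charge of -0.12 e at the transition state.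

One measure of progress remains. On average the two breaking bonds stand at 57% of their change in bond order, with a synchronicity of 0.98 at the transition state. The blind forecast that the transition state would be central holds: this is a central transition state.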